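The bonds to make and break are all named by the labels in `C/[N+:3]([CH2-:9])=[CH:8]/C#N.CC(=O)[C:1]#[CH:2]>>CC(=O)[C:1]1=[CH:2][C@H:8](C#N)[N:3](C)[CH2:9]1`. The step drawn here, read from left to right, is a 1,3-dipolar cycloaddition of an azomethine ylide to an alkyne. Which bonds have to be made? Two: C8-C2 and C9-C1, each a new carbon-carbon bond, and you will find no bond that breaks.

Now take the two molecules one at a time. What is `[CH2-:9]/[N+:3](C)=[CH:8]\C#N`? Start at N3, which carries a formal positive charge and bears a methyl group. N3 has two further neighbours. One is C9, a methylene end with a formal negative charge. The other is C8, joined to N3 by a double bond as drawn; C8 bears one hydrogen and a cyano group. So the two carbons that react, C8 and C9, are the two ends of a three-atom chain through N3, and they differ: C9 has two hydrogens, C8 one hydrogen and the cyano group.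

And `[CH:2]#[C:1]C(C)=O`? It is a terminal alkyne. C2 is the end carbon and bears one hydrogen. C1, joined to C2 by the triple bond, bears an acetyl group, a carbonyl carbon with a methyl group on it. Which end meets which? Read the labels: C8, the cyano carbon, bonds to C2, the hydrogen end of the alkyne, and C9, the methylene end, bonds to C1, the carbon with the acetyl group.

What is new in `CC(=O)[C:1]1=[CH:2][C@H:8](C#N)[N:3](C)[CH2:9]1`? A five-membered ring of C1, C2, C8, N3 and C9. C2-C1 is a triple bond in the alkyne and a double bond in this ring; N3-C8, a double bond in the ylide as drawn, is now a single bond. N3 is now neutral and bears its methyl group, C8 is a stereocentre with its hydrogen and cyano group, and the acetyl group stands on C1.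

The geometries come from B3LYP-D3(BJ)/def2-SVP; the barriers, electronic energies in the gas phase, count from the complex of the two partners. The two molecules first bind to a complex that lies 10.0 kcal/mol below them at B3LYP-D3(BJ)/def2-SVP; the saddle point lies above that complex and 5.1 kcal/mol below the separated molecules: hence the barriers here count from the complex. The depth of the complex is no sharp number here: in a double-zeta basis close partners borrow each other's basis functions, and that lowers both the complex and the transition state by a few kcal/mol against the separated molecules. +0.4 kcal/mol: by so much this step's barrier moves from B3LYP-D3(BJ)/def2-SVP, 4.9 kcal/mol, to ωB97M-V/def2-TZVP, 5.3 kcal/mol. Eight of ten of the 137 steps of its class computed alike show a move between 0.0 kcal/mol and +1.7 kcal/mol, with a median of +1.1 kcal/mol: this step lies inside that span. For a next step of this class computed alike: add the class's median to the barrier at B3LYP-D3(BJ)/def2-SVP and allow for 1.1 kcal/mol: in eight of ten or more of these steps the sum lay that near the barrier at ωB97M-V/def2-TZVP. For this step too the sum came within the allowance: 6.0 kcal/mol, 0.7 kcal/mol from its barrier at ωB97M-V/def2-TZVP; taken as it is, the barrier at B3LYP-D3(BJ)/def2-SVP misses that at ωB97M-V/def2-TZVP by 0.4 kcal/mol; this step is one of the 137 steps counted.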